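Let us start with what the forecaster could see and what it could not. It could see the two structures and which bonds change, and it could see no number of the calculation. On the board we draw `[Cl:6][C:2][Cl:4].CC(C)(c1ccc(C(F)(F)F)cc1)[C:5]#[CH:7]>>CC(C)(c1ccc(C(F)(F)F)cc1)[C:5]1=[CH:7][C@@:2]1([Cl:6])[Cl:4]`. The step drawn here, read from left to right, is an addition of a singlet carbene to an alkyne (a cyclopropene forms). Here partner A is `[Cl:6][C:2][Cl:4]`, which bears C2, Cl4 and Cl6, and partner B is `[CH:7]#[C:5]C(C)(C)c1ccc(C(F)(F)F)cc1`, which bears C5 and C7.

We read the drawing slowly. C2 bears both chlorine atoms. C5 and C7 are joined by the triple bond. C7 carries a hydrogen, and C5 carries a quaternary carbon with two methyl groups and an aryl ring. That aryl ring bears the trifluoromethyl group. Two bonds form, C2-C7 and C2-C5, and the triple bond becomes the double bond of the product. The product holds a three-membered ring.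

Now we follow the forecaster. It pictured C2 as an electrophile that would take density from the triple bond into its empty orbital. The forecaster expected this climb to be harder than for an alkene, because the electrons of a triple bond should lie lower and be less polarizable. It thought the trifluoromethyl group would make the triple bond a marginally poorer donor. The forecaster reasoned that positive character should develop on the substituted carbon, C5. It concluded that C2-C7 would be the shorter bond at the transition state and that C2-C5 would lag. The quaternary carbon next to C5 was thought to reinforce this. The forecaster assumed that both forming distances would stay long beside the ring bonds of the product, and it judged that the transition state would be early.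

Now we turn to the calculation, where the level is ωB97M-V/def2-TZVP//B3LYP-D3(BJ)/def2-SVP in the gas phase and the energies are given in electronic energy, unless something else is named; a barrier is counted from the complex of the two partners. The saddle point has a single imaginary frequency of 227i cm-1, and the path runs in two stages through a single transition state, with no minimum between them. For the height of this step the calculation gives a barrier in electronic energy above the complex of the two partners at ωB97M-V/def2-TZVP//B3LYP-D3(BJ)/def2-SVP in the gas phase that comes to 7.3 kcal/mol. The blind forecast of 11.0 kcal/mol for the barrier in electronic energy above the complex of the two partners at ωB97M-V/def2-TZVP//B3LYP-D3(BJ)/def2-SVP in the gas phase lies 3.7 kcal/mol over the calculated value. Over the whole step we write down a reaction energy of -62.7 kcal/mol in electronic energy between the minima at the two ends of the path at ωB97M-V/def2-TZVP//B3LYP-D3(BJ)/def2-SVP in the gas phase.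

What does it cost to reach the saddle point? The electronic distortion energy of partner B at B3LYP-D3(BJ)/def2-SVP in the gas phase, 3.3 kcal/mol, is larger than that of partner A, 0.3 kcal/mol. Against that cost stands an electronic interaction energy of -6.8 kcal/mol between the two distorted partners at the transition state at B3LYP-D3(BJ)/def2-SVP in the gas phase. Among the frontier orbitals, the gap from the HOMO of partner A to the LUMO of partner B at B3LYP-D3(BJ)/def2-SVP, 6.1 eV, is larger than the gap from the HOMO of partner B to the LUMO of partner A at B3LYP-D3(BJ)/def2-SVP, 3.8 eV.

Next come the forming bonds, one at a time. The optimised saddle point has C2-C7 measuring 2.61 Å at the transition state. The forecast of 2.15 Å for C2-C7 is 0.46 Å shorter than the calculated value. The other forming bond comes in with C2-C5 measuring 2.16 Å. The forecast of 2.55 Å for C2-C5 is 0.39 Å longer than the calculated value. For comparison we note C2-C7 measuring 1.46 Å at the product end of the path, along with C2-C5 measuring 1.46 Å. Then we look at the motion across the saddle point. C2-C7 makes up 24% of the stretching of the two forming bonds in the imaginary mode, and C2-C5 makes up 76% of the stretching of the two forming bonds in the imaginary mode.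

Before we talk of how far the bonds have come, by bond order is meant the Wiberg bond order in the IAO basis, by charge the IAO charge, at B3LYP-D3(BJ)/def2-SVP. Partner B has given up 0.13 e of charge at the transition state, and partner A has taken up 0.13 e of charge at the transition state. The bond order of C2-C7 at the transition state, 0.26, and that of C2-C5, 0.27, are about the same. The bonds already present stand at C7-C5 with a bond order of 2.58 at the transition state, Cl6-C2 with a bond order of 1.20 and C2-Cl4 with a bond order of 1.20. C2-C7 has made 24% of its change in bond order, and C2-C5 has made 26% of its change in bond order. The two forming bonds have made 25% of their change in bond order on average. On the position of the saddle point along the path, the blind forecast that the transition state would be early holds: this is an early transition state.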